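The forecaster pictured a high-energy dipole of weak stabilisation meeting a simple alkene in `Fc1cc(F)cc([C:6]#[N+:3][S-:2])c1.CS[CH:1]=[CH2:7]>>CS[C@@H:1]1[C:6](c2cc(F)cc(F)c2)=[N:3][S:2][CH2:7]1`. The step drawn here, read from left to right, is a 1,3-dipolar cycloaddition of a nitrile sulfide to an alkene. Partner A is `Fc1cc(F)cc([C:6]#[N+:3][S-:2])c1`, which bears S2, N3 and C6, and partner B is `[CH2:7]=[CH:1]SC`, which bears C1 and C7. In partner A, N3 carries a formal positive charge and S2 a formal negative charge. C6 is triple-bonded to N3 and bears the difluorophenyl ring. In partner B, C1 carries the methylthio group and is double-bonded to C7, the terminal methylene end. The drawn product joins C6 to C1 and S2 to C7, so a five-membered ring closes that holds C1, C6, N3, S2 and C7. The aryl ring stays on C6 and the methylthio group stays on C1, which places the two groups on neighbouring ring atoms. S2 stays bonded to N3. In the product C6-N3 is a double bond, and C1-C7 drops to a single bond.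

The forecaster reasoned that consuming such a dipole would release a large amount of energy. It reasoned that the two fluorine atoms would lower the empty orbital of the dipole. The methylthio group was thought to raise the filled orbital of the alkene. The forecaster argued that both effects should strengthen the main donor-acceptor interaction and keep the barrier down. It judged the attachment of C6 to the substituted carbon C1 somewhat less favoured electronically than the opposite sense of addition. The forecaster concluded that the barrier should stand clear of the bottom of its range. For the saddle point it assumed that a sulfur-carbon bond would be intrinsically longer than a carbon-carbon bond. The forecaster inferred that S2-C7 should stretch beyond C6-C1 at that point. The large release of energy was thought to place the transition state early on the path.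

The opening question for the calculation is the shape of the path. The path runs in one stage. At the saddle point the two new contacts can be read one at a time. The optimised structure has a C6-C1 distance of 2.29 Å at the transition state. The forecast of 2.35 Å for C6-C1 was 0.06 Å too long, which counts as a hit. On the sulfur side the corresponding contact is an S2-C7 distance of 2.66 Å. The forecast of 2.45 Å for S2-C7 was 0.21 Å too short. For comparison, the closed ring has a C6-C1 distance of 1.52 Å at the product end of the path and an S2-C7 distance of 1.85 Å.

Distances alone leave open how much bonding exists at that point. By bond order is meant the Wiberg bond order in the IAO basis, by charge the IAO charge, at B3LYP-D3(BJ)/def2-SVP. The two new bonds stand at a bond order of 0.28 for C6-C1 at the transition state and a bond order of 0.29 for S2-C7. The two old multiple bonds show a bond order of 2.12 for C6-N3 and a bond order of 1.64 for C1-C7. C6-C1 has made 28% of its change in bond order, and S2-C7 has made 29% of its change in bond order. The blind forecast that the transition state would be early holds: the saddle point is early.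

The energies come next. Barriers are counted from the separated molecules; unless something else is named they are given in electronic energy, in the gas phase, at ωB97M-V/def2-TZVP//B3LYP-D3(BJ)/def2-SVP. The frontier orbitals of the separate molecules open this part of the account. Partner A has the HOMO of partner A at -6.1 eV at B3LYP-D3(BJ)/def2-SVP and the LUMO of partner A at -2.4 eV at B3LYP-D3(BJ)/def2-SVP. Partner B has the HOMO of partner B at -5.9 eV at B3LYP-D3(BJ)/def2-SVP and the LUMO of partner B at 0.3 eV at B3LYP-D3(BJ)/def2-SVP. The gap from the HOMO of partner A to the LUMO of partner B at B3LYP-D3(BJ)/def2-SVP, 6.4 eV, is larger than the gap from the HOMO of partner B to the LUMO of partner A at B3LYP-D3(BJ)/def2-SVP, 3.5 eV.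

Between the two ends of the step lies a reaction energy in electronic energy between the separate, relaxed molecules of the two sides at ωB97M-V/def2-TZVP//B3LYP-D3(BJ)/def2-SVP in the gas phase that comes to -52.7 kcal/mol. The climb to the saddle point can be split into the price of reshaping each molecule and the attraction between them. The electronic distortion energy of partner A at B3LYP-D3(BJ)/def2-SVP in the gas phase, 15.3 kcal/mol, is larger than that of partner B, 10.7 kcal/mol. Against that price stands an electronic interaction energy of -20.6 kcal/mol between the two distorted partners at the transition state at B3LYP-D3(BJ)/def2-SVP in the gas phase. The 15.3 kcal/mol of electronic energy to distort partner A, the 10.7 kcal/mol of electronic energy to distort partner B and the electronic interaction energy of -20.6 kcal/mol between them add up to the barrier of 5.4 kcal/mol in electronic energy above the separated molecules at B3LYP-D3(BJ)/def2-SVP in the gas phase. The final figure for the climb is a 10.4 kcal/mol barrier in electronic energy above the separated molecules at ωB97M-V/def2-TZVP//B3LYP-D3(BJ)/def2-SVP in the gas phase. The blind forecast of 14.0 kcal/mol for the barrier in electronic energy above the separated molecules at ωB97M-V/def2-TZVP//B3LYP-D3(BJ)/def2-SVP in the gas phase was 3.6 kcal/mol too high.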